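The azide `N#CCN=[N+]=[N-]` is a chain of three nitrogen atoms with a cyanomethyl group at one end, and the alkene `C/C=C/C#N` has a methyl group on one carbon of its double bond and a cyano group on the other. With the reacting atoms labelled, the step is drawn as `N#CC[N:1]=[N+:2]=[N-:8].C/[CH:3]=[CH:7]/C#N>>C[C@H:3]1[N:8]=[N:2][N:1](CC#N)[C@@H:7]1C#N`. The step drawn here, read from left to right, is a 1,3-dipolar cycloaddition of an azide to an alkene.

In the azide, N1 bears the cyanomethyl group, whose methylene carbon links it to the cyano group of that chain. N2 is the central nitrogen and carries a formal positive charge. N8 is the terminal nitrogen, carries a formal negative charge and bears no substituent. In the alkene, C3 bears the methyl group and one hydrogen, C7 bears the cyano group and one hydrogen, and the two groups are drawn trans across the double bond between these carbons.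

Two bonds form. N1-C7 joins the nitrogen bearing the cyanomethyl group to the carbon bearing the cyano group, and N8-C3 joins the terminal nitrogen to the carbon bearing the methyl group. N1-N2 drops to a single bond, and C7-C3 drops to a single bond. N2 and N8 are drawn with a double bond on both sides of the arrow.

The product `C[C@H:3]1[N:8]=[N:2][N:1](CC#N)[C@@H:7]1C#N` contains a new five-membered ring of C3, N8, N2, N1 and C7. In it, N1 bears the cyanomethyl group, C7 the cyano group and one hydrogen, and C3 the methyl group and one hydrogen. The formal charges of the azide are gone, and C3 and C7 are drawn as stereocentres.

Electronic energies in the gas phase, barriers from the separated molecules; both levels on geometries from B3LYP-D3(BJ)/def2-SVP. Between B3LYP-D3(BJ)/def2-SVP and ωB97M-V/def2-TZVP this step's barrier moves by +6.2 kcal/mol: from 14.1 kcal/mol to 20.3 kcal/mol. Among the 443 steps of its class computed alike the median move is +6.3 kcal/mol; between +5.4 kcal/mol and +7.2 kcal/mol lie eight of ten: this step lies inside that span. In eight of ten or more of these steps the class's median, added to the barrier at B3LYP-D3(BJ)/def2-SVP, gave the barrier at ωB97M-V/def2-TZVP to within 0.9 kcal/mol: on a next step of the class computed alike allow for that much. Held against this step: the sum, 20.4 kcal/mol, lies 0.1 kcal/mol from the barrier at ωB97M-V/def2-TZVP, 20.3 kcal/mol: inside the allowance.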